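Student: Where along the path does the four-membered ring close, and how high is the climb?

Start with what the drawing shows. The reactant `O/[CH:1]=[CH:9]/[N:4]=[O:8]` is a chain of four reacting atoms. C1 carries a hydroxyl group and a hydrogen and is drawn with a double bond to C9. C9 is drawn with a single bond to N4, and N4 is the nitrogen of a nitroso group whose oxygen is O8. C1 and O8 are the two ends of that chain. In the product `O[CH:1]1[O:8][N:4]=[CH:9]1` they are joined, so a ring of four atoms results, and C1 then bears two oxygen atoms. Four bonds change. C1-O8 forms. C1-C9 drops to a single bond. C9-N4 rises to a double bond. N4-O8 drops to a single bond. As drawn, no bond is broken.

Now for what somebody would say from the structures alone. The forecaster pictured the step as a ring closure in which the double bonds merely shift around the chain while its two ends swing toward each other. Since nothing has to break, it reasoned that there should be a single passage over one transition state with no intermediate on the way. The forecaster thought that the closing of so small a ring should be costly, and that the chain would have to twist out of conjugation to get there. The forecaster argued that a nitroso end should reduce this cost, because its nitrogen-oxygen double bond was thought to be weak and easily polarized. It reasoned further that the hydroxyl group on C1 would push electrons toward the nitroso end and so should make the new bond easier to form. At the top, the forecaster expected the new bond and the shifting double bonds to be about midway between start and finish.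

Now walk along the path itself. Two conventions are needed for that: the level is B3LYP-D3(BJ)/def2-SVP in the gas phase and the energies are given in electronic energy, unless something else is named; a barrier is counted from the minimum at the reactant end of the path. Also, by bond order is meant the Wiberg bond order in the IAO basis.

The thing to watch is the distance between the two chain ends. The calculation gives the opening of the stretch like this: at 3% of the stretch of the path in which the bonds change the electronic energy at B3LYP-D3(BJ)/def2-SVP in the gas phase is 14.7 kcal/mol above the minimum at the reactant end of the path, with C1-O8 at 2.34 Å (bond order 0.14).

Next, look for the top. According to the calculation, the transition state comes at 39% of the stretch of the path in which the bonds change. The climb to that point comes out as a barrier of 23.0 kcal/mol in electronic energy above the minimum at the reactant end of the path at B3LYP-D3(BJ)/def2-SVP in the gas phase. Energies on the same geometries give a barrier of 22.5 kcal/mol in electronic energy above the minimum at the reactant end of the path at ωB97M-V/def2-TZVP//B3LYP-D3(BJ)/def2-SVP in the gas phase. On the height: the blind forecast of 26.0 kcal/mol for the barrier in electronic energy above the minimum at the reactant end of the path at B3LYP-D3(BJ)/def2-SVP in the gas phase came out 3.0 kcal/mol too high.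

How far have the bonds come at the top? On that question, the blind forecast that the transition state would be central holds: judged by how far the bond changes have come, the transition state is central.

Beyond the top, keep your eye on the same pair of atoms until the ring is closed. The calculation finds that at 100% of the stretch of the path in which the bonds change the electronic energy at B3LYP-D3(BJ)/def2-SVP in the gas phase is 5.8 kcal/mol above the minimum at the reactant end of the path, with C1-O8 at 1.54 Å (bond order 0.84).

What remains is your question of how the changes are spread along the way, and here the blind forecast that the path would run in one stage holds: along the path the bonds change in one stage.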